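Notes to self on this step, labels kept: `CCC(=O)c1ccc[c:8]([C:1](=O)[N:7]=[N+:2]=[N-:9])c1>>CCC(=O)c1ccc[c:8]([N:7]=[C:1]=O)c1.[N:2]#[N:9]`.

Start with what sits where. C1 is a carbonyl carbon with three neighbours: its oxygen, the ring carbon C8 and the azide nitrogen N7. C8 belongs to a six-membered carbon ring, and both ring neighbours of C8 carry hydrogen. The other substituent on that ring is a propanoyl group, meta to C8, so one ring carbon stands between the two substituents. The ketone carbonyl of the propanoyl group appears unchanged on both sides. The azide is a chain of three nitrogens, N7, N2 and N9, with a formal plus on N2 and a formal minus on N9. N7 is the nitrogen bonded to C1, and N9 is the terminal one.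

Now go through the two sides atom by atom. In the product that keeps the ring, C8 is bonded to N7 and no longer to C1. So the ring has changed partners: C8-C1 breaks and C8-N7 forms. N7 stays attached to C1, and C1-N7 rises to a double bond. C1 keeps its oxygen, so the chain on the ring now reads nitrogen, carbon, oxygen: an isocyanate. N7-N2 breaks, which sets N2 and N9 free as dinitrogen, and N2-N9 rises to a triple bond. Both formal charges are gone from the products as drawn. The tally is one bond formed, two broken and two changing order, with one molecule going in and two coming out. All of this is one step, with one saddle point between the acyl azide and the two products. How high is that saddle point?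

No structure was relaxed in a solvent: each number there rests on single points at the gas-phase geometries and is set against the gas phase; energies are electronic, at B3LYP-D3(BJ)/def2-SVP, the barrier counted from the minimum at the reactant end of the path; 0.5 kcal/mol or less counts as about the same.

For the acyl azide going to the isocyanate and dinitrogen, the calculation gives a barrier of 41.1 kcal/mol in the gas phase.

The conductor-like model lowers the barrier by 2.3 kcal/mol in acetonitrile and lowers it by 1.3 kcal/mol in toluene.

SMD lowers the barrier by 1.8 kcal/mol in acetonitrile and lowers it by 0.7 kcal/mol in toluene.

For toluene SMD leaves the barrier 0.6 kcal/mol above the conductor-like model's, the larger of the two gaps between the models.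

Charges are IAO charges.

The labelled atoms are the ring carbon C8, the carbonyl carbon C1 and the three azide nitrogens N7, N2 and N9: C8-N7 forms, C8-C1 and N7-N2 break, C1-N7 rises to a double bond and N2-N9 rises to a triple bond.

At the transition state the labelled atoms bear 0.38 e less charge, signs aside, than at the reactant end of the path.

Of every 100 steps computed alike whose labelled atoms bear over 0.10 e less charge, signs aside, at the transition state, acetonitrile in the conductor-like model lowers the barrier in 31, leaves it about the same in 36 and raises it in 33: this step is one of the 31 with the lower barrier; in SMD acetonitrile lowers this step's barrier. With the geometries unchanged, a better level, ωB97M-V/def2-TZVP, gives this step a gas-phase barrier of 31.9 kcal/mol.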